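What sits on the reacting atoms? In the ring partner `C[C:3]1=[CH:2]C[CH:1]=[CH:9]1`, a ring of five carbons, C3 bears a methyl group and is joined to C2 and C9, while C1 and C2 each flank the ring's methylene. In `COC(=O)[CH:6]=[CH2:8]` the ester group stands on C6, and C8 is a bare methylene end.

Which bonds must change? C2-C8 forms and C1-C6 forms. C2-C3 drops to a single bond, C9-C1 drops to a single bond, C8-C6 drops to a single bond, and C3-C9 rises to a double bond. The reacting atoms make a ring of six at the saddle point, in the exo shape with the ester s-cis, and the outcome is `COC(=O)[C@H]1C[C@H]2C[C@@H]1C=C2C`.

How high would one put the climb from the structures alone? The forecaster reasoned that the ester would make the alkene a readier acceptor and that the methyl group would help the ring partner as a donor. It reasoned that the ring would already fix the shape needed for addition, so that no cost of turning should arise. The barrier was expected to lie somewhat below that of the unsubstituted pair. For the reaction energy, the forecaster argued that trading two pi bonds for two sigma bonds should release a great deal, with a small penalty expected from the bicyclic frame.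

A convention comes in now: unless something else is named, an energy here is an electronic energy at ωB97M-V/def2-TZVP on geometries from B3LYP-D3(BJ)/def2-SVP in the gas phase, and a barrier is counted from the separated molecules. The optimised saddle point has a barrier of 12.6 kcal/mol in electronic energy above the separated molecules at ωB97M-V/def2-TZVP//B3LYP-D3(BJ)/def2-SVP in the gas phase. On that height, the blind forecast of 14.0 kcal/mol for the barrier in electronic energy above the separated molecules at ωB97M-V/def2-TZVP//B3LYP-D3(BJ)/def2-SVP in the gas phase came out 1.4 kcal/mol too high, which counts as a hit. The blind forecast of -36.0 kcal/mol for the reaction energy in electronic energy between the separate, relaxed molecules of the two sides at ωB97M-V/def2-TZVP//B3LYP-D3(BJ)/def2-SVP in the gas phase came out 4.5 kcal/mol too low.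

What does the same saddle point give in other kinds of energy? Next stands a barrier of 14.5 kcal/mol in electronic energy with zero-point energy above the separated molecules at ωB97M-V/def2-TZVP//B3LYP-D3(BJ)/def2-SVP in the gas phase. The enthalpy of activation is the difference in enthalpy between the saddle point and the starting molecules, thermal terms included. Here the calculation finds a barrier of 13.8 kcal/mol in enthalpy above the separated molecules at ωB97M-V/def2-TZVP//B3LYP-D3(BJ)/def2-SVP in the gas phase. Then comes a barrier of 27.4 kcal/mol in free energy (harmonic, 1 atm) above the separated molecules at ωB97M-V/def2-TZVP//B3LYP-D3(BJ)/def2-SVP in the gas phase. With the other treatment of low modes there is a barrier of 28.1 kcal/mol in free energy (low modes after Grimme, 1 atm) above the separated molecules at ωB97M-V/def2-TZVP//B3LYP-D3(BJ)/def2-SVP in the gas phase. Changing the standard state as well leaves a barrier of 26.2 kcal/mol in free energy (low modes after Grimme, 1 M) above the separated molecules at ωB97M-V/def2-TZVP//B3LYP-D3(BJ)/def2-SVP in the gas phase.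

What do other levels say on the same geometries? Side by side, with the saddle point and the minima on both sides kept as optimised at B3LYP-D3(BJ)/def2-SVP, the barrier in electronic energy above the separated molecules in the gas phase comes to 6.4 kcal/mol at B3LYP-D3(BJ)/def2-SVP, 10.3 kcal/mol at M06-2X/6-311+G(d,p), 8.6 kcal/mol at M06-2X/6-31G(d), 6.9 kcal/mol at PBE0-D3(BJ)/def2-TZVP and 12.6 kcal/mol at ωB97M-V/def2-TZVP.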